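Read the two partners first: `CO[c:8]1o[cH:5][cH:7][cH:1]1` and `COCC[CH:9]=[O:4]`. In the furan, C8 carries the methoxy group and sits next to the ring oxygen. C5 is the other carbon next to that oxygen, and it carries a hydrogen. C1 and C7 lie between them, each with one hydrogen. In the aldehyde, C9 is the carbonyl carbon and O4 its oxygen, and C9 carries the methoxyethyl chain as well as one hydrogen. So the furan offers two ends, C5 and C8, and the carbonyl offers two ends, C9 and O4.

That gives a fork in the connectivity. On the meta paths C5-C9 and C8-O4 form, as in `CO[c:8]1o[cH:5][cH:7][cH:1]1.COCC[CH:9]=[O:4]>>COCC[C@H:9]1[C@@H:5]2O[C@@:8](OC)([CH:1]=[CH:7]2)[O:4]1`. On the ortho paths C8-C9 and C5-O4 form, as in `CO[c:8]1o[cH:5][cH:7][cH:1]1.COCC[CH:9]=[O:4]>>COCC[C@@H:9]1[C@@:8]2(OC)O[C@H:5]([CH:7]=[CH:1]2)[O:4]1`. Either way C1-C7 rises to a double bond, C5-C7 and C1-C8 each drop to a single bond, and C9-O4 drops to a single bond. The furan oxygen remains as a bridge between C5 and C8. Each connectivity comes as an endo and an exo path, with the same bonds changing. That makes four products: endo meta `COCC[C@@H]1O[C@]2(OC)C=C[C@H]1O2`, exo meta `COCC[C@@H]1O[C@@]2(OC)C=C[C@@H]1O2`, endo ortho `COCC[C@H]1O[C@H]2C=C[C@]1(OC)O2` and exo ortho `COCC[C@@H]1O[C@H]2C=C[C@]1(OC)O2`.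

From the structures alone, the forecaster reasoned that the methoxy group on C8 would push electron density through the ring to C5. It reasoned that C5 should then be the nucleophilic end of the furan and C9 the electrophilic site of the carbonyl. The forecaster expected that joining C5 to C9 would be the best match, with positive character at C8 stabilised by the methoxy group and the ring oxygen. The ortho paths were expected to lose that match and to pay a price for the methoxy group next to the chain on C9. The forecaster judged that the chain on C9 would offer no real help to an endo arrangement. It expected exo slightly below endo within each regiochemistry, and it expected that gap to be smaller than the one between the regiochemistries.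

Conventions first: the level is ωB97M-V/def2-TZVP//B3LYP-D3(BJ)/def2-SVP in the gas phase, the energies are given in electronic energy and a barrier is counted from the separated molecules, unless something else is named. On the sequence of the four paths, the blind forecast that the barriers would rise in the order the exo meta path, the endo meta path, the exo ortho path and the endo ortho path does not hold: in rising order of the barrier in electronic energy above the separated molecules at ωB97M-V/def2-TZVP//B3LYP-D3(BJ)/def2-SVP in the gas phase: the endo meta path, 17.0 kcal/mol, and the exo meta path, 17.2 kcal/mol, about the same; the endo ortho path, 24.7 kcal/mol; the exo ortho path, 27.5 kcal/mol.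

Next, the geometry of each saddle point. By bond order is meant the Wiberg bond order in the IAO basis, at B3LYP-D3(BJ)/def2-SVP. In all four paths the reacting atoms form a ring of six atoms at the transition state.

Begin with the endo meta path, where the optimised structure has lengths of 1.83 Å for C5-C9 and 2.16 Å for C8-O4 at the transition state of the endo meta path. On the bond orders, C5-C9 has covered 66% of the way to its product bond order, and C8-O4 has covered 28% of the way to its product bond order. At the transition state of the endo meta path, C8-O4 is less advanced than C5-C9.

The exo meta path has lengths of 1.83 Å for C5-C9 and 2.17 Å for C8-O4 at the transition state of the exo meta path. C5-C9 has covered 65% of the way to its product bond order, and C8-O4 has covered 27% of the way to its product bond order. C5-C9 is further along than C8-O4 at the transition state of the exo meta path.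

Turning to the connectivity with C8-C9 and C5-O4 as new bonds, the endo ortho path has lengths of 1.95 Å for C8-C9 and 1.96 Å for C5-O4 at the transition state of the endo ortho path. C8-C9 has covered 57% of the way to its product bond order, and C5-O4 has covered 43% of the way to its product bond order.

Its partner, the exo ortho path, has lengths of 1.93 Å for C8-C9 and 1.94 Å for C5-O4 at the transition state of the exo ortho path. C8-C9 has covered 59% of the way to its product bond order, and C5-O4 has covered 45% of the way to its product bond order. As for the position along the path, the transition state is central in all four paths.

Back to the energies, meta pair first. The barrier in electronic energy above the separated molecules at ωB97M-V/def2-TZVP//B3LYP-D3(BJ)/def2-SVP in the gas phase of the endo meta path and that of the exo meta path lie 0.2 kcal/mol apart, which counts as about the same. The endo meta path and the exo meta path lie too close to name a winner.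

Now the ortho pair against the endo meta path. The barrier in electronic energy above the separated molecules at ωB97M-V/def2-TZVP//B3LYP-D3(BJ)/def2-SVP in the gas phase of the endo meta path lies 7.7 kcal/mol below that of the endo ortho path. The barrier in electronic energy above the separated molecules at ωB97M-V/def2-TZVP//B3LYP-D3(BJ)/def2-SVP in the gas phase of the endo meta path lies 10.5 kcal/mol below that of the exo ortho path. The series as a whole has a range of 10.5 kcal/mol between the lowest and the highest value of the barrier in electronic energy above the separated molecules at ωB97M-V/def2-TZVP//B3LYP-D3(BJ)/def2-SVP in the gas phase in the series.

Now the reaction energies. In rising order of the reaction energy in electronic energy between the separate, relaxed molecules of the two sides at ωB97M-V/def2-TZVP//B3LYP-D3(BJ)/def2-SVP in the gas phase: the exo meta path, -7.0 kcal/mol; the endo meta path, -5.5 kcal/mol; the exo ortho path, -1.6 kcal/mol, and the endo ortho path, -1.4 kcal/mol, about the same.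

Does the reaction energy go along with the barrier here?

Among the four paths, in every pair that differs in both, the lower barrier in electronic energy above the separated molecules at ωB97M-V/def2-TZVP//B3LYP-D3(BJ)/def2-SVP in the gas phase goes with the lower reaction energy between the separate, relaxed molecules of the two sides; in one further pair the barrier differs though the reaction energy does not.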